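The groups around the reacting atoms can be read straight off the drawing of the step, `c1ccc(C[C@@H]2C[C@@H:2]3[CH:3]=[N:6][C@H:4]2[N:5]=[N:7]3)cc1>>c1ccc(C[C@@H]2C[CH:2]=[CH:3][N:6]=[CH:4]2)cc1.[N:7]#[N:5]`. C2 is a bridgehead carbon, joined to N7, to C3 and to a ring methylene group. C4 is the other bridgehead, joined to N5, to N6 and to the ring carbon that carries the benzyl group. C3 bears one hydrogen and has a double bond to N6. N5 and N7 form the azo bridge, with a double bond between them.

The step drawn here, read from left to right, is a retro-Diels-Alder loss of dinitrogen from the bridged adduct of an azine and an alkene or allene.

C2-N7 and N5-C4 break, and the bridge leaves as dinitrogen. C2-C3 rises to a double bond, C4-N6 rises to a double bond, N5-N7 rises to a triple bond, and N6-C3 drops to a single bond. What remains is a six-membered ring with the benzyl group still on its carbon next to C4.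

How easy should this be? From the structures one would expect an easy step that gives off a great deal of energy. The forecaster reasoned that dinitrogen would be the most stable small molecule to expel. It reasoned that forming it would drive the energy down a great deal. The forecaster argued that opening the cage would give back further energy. It expected the conjugated product to steady the new double bonds already at the transition state. The forecaster thought the azo bond would already stand partway to a triple bond, so the climb should be easy.

Now the height of the climb. One convention first: unless the sentence names something else, read every energy as electronic energy at ωB97M-V/def2-TZVP on geometries from B3LYP-D3(BJ)/def2-SVP in the gas phase and every barrier as measured from the reactant at its lowest located minimum. The calculation finds a barrier of 13.1 kcal/mol in electronic energy above the reactant at its lowest located minimum at ωB97M-V/def2-TZVP//B3LYP-D3(BJ)/def2-SVP in the gas phase. The blind forecast of 18.0 kcal/mol for the barrier in electronic energy above the reactant at its lowest located minimum at ωB97M-V/def2-TZVP//B3LYP-D3(BJ)/def2-SVP in the gas phase lies 4.9 kcal/mol over the calculated value.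

The first correction is zero-point energy, the energy of vibration that a molecule keeps even in its lowest state. With it, the climb comes out as a barrier of 11.1 kcal/mol in electronic energy with zero-point energy above the reactant at its lowest located minimum at ωB97M-V/def2-TZVP//B3LYP-D3(BJ)/def2-SVP in the gas phase. Enthalpy comes next, with a barrier of 11.3 kcal/mol in enthalpy above the reactant at its lowest located minimum at ωB97M-V/def2-TZVP//B3LYP-D3(BJ)/def2-SVP in the gas phase. Free energy in the harmonic treatment shows a barrier of 10.8 kcal/mol in free energy (harmonic, 1 atm) above the reactant at its lowest located minimum at ωB97M-V/def2-TZVP//B3LYP-D3(BJ)/def2-SVP in the gas phase. Low modes handled after Grimme give a barrier of 10.9 kcal/mol in free energy (low modes after Grimme, 1 atm) above the reactant at its lowest located minimum at ωB97M-V/def2-TZVP//B3LYP-D3(BJ)/def2-SVP in the gas phase. At the other standard state, the harmonic free energy shows a barrier of 10.8 kcal/mol in free energy (harmonic, 1 M) above the reactant at its lowest located minimum at ωB97M-V/def2-TZVP//B3LYP-D3(BJ)/def2-SVP in the gas phase. The treatment after Grimme at that standard state shows a barrier of 10.9 kcal/mol in free energy (low modes after Grimme, 1 M) above the reactant at its lowest located minimum at ωB97M-V/def2-TZVP//B3LYP-D3(BJ)/def2-SVP in the gas phase.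

Last comes where the step leads. The path ends with a reaction energy that comes to -35.6 kcal/mol in electronic energy between the minima at the two ends of the path at ωB97M-V/def2-TZVP//B3LYP-D3(BJ)/def2-SVP in the gas phase. The geometry method alone shows a reaction energy that comes to -33.3 kcal/mol in electronic energy between the minima at the two ends of the path at B3LYP-D3(BJ)/def2-SVP in the gas phase. The separated molecules show a reaction energy that comes to -32.6 kcal/mol in electronic energy between the separate, relaxed molecules of the two sides at ωB97M-V/def2-TZVP//B3LYP-D3(BJ)/def2-SVP in the gas phase. The blind forecast of -55.0 kcal/mol for the reaction energy in electronic energy between the separate, relaxed molecules of the two sides at ωB97M-V/def2-TZVP//B3LYP-D3(BJ)/def2-SVP in the gas phase lies 22.4 kcal/mol under the calculated value.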